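The ring in which the bonds change holds five atoms at the transition state of the reaction `CC[C:6]#[N+:1][N-:2]C.N#C/[CH:4]=[CH:8]\C#N>>CC[C:6]1=[N:1][N:2](C)[C@H:8](C#N)[C@@H:4]1C#N`: C6, N1 and N2 from one partner, C4 and C8 from the other.

What does each partner bring to that ring? One reactant, `CC[C:6]#[N+:1][N-:2]C`, offers a chain of three atoms. C6 carries an ethyl group and is triply bonded to N1. N1 bears a formal positive charge, and N2 bears a formal negative charge and a methyl group. The other reactant, `N#C/[CH:4]=[CH:8]\C#N`, offers two carbons, C4 and C8, joined by a double bond. Each of them carries a hydrogen and a cyano group, and the two cyano groups stand on the same side of that double bond.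

Which atoms become joined? The ends of the chain are C6 and N2, and the ends of the double bond are C4 and C8. The product `CC[C:6]1=[N:1][N:2](C)[C@H:8](C#N)[C@@H:4]1C#N` links C6 to C4 and N2 to C8, so a ring closes. Two bonds form, C6-C4 and N2-C8.

What becomes of the bonds already present? C6-N1 drops to a double bond, and C4-C8 drops to a single bond. In the product C6 keeps its ethyl group and has a single bond to C4. N2 has three single bonds, to N1, to its methyl carbon and to C8. Neither N1 nor N2 has a formal charge there, and C4 and C8 are stereocentres as drawn, each still with its cyano group and its hydrogen.

How high is the barrier of this step?

No structure was relaxed in a solvent: each number there rests on single points at the gas-phase geometries and is set against the gas phase; energies are electronic, at B3LYP-D3(BJ)/def2-SVP, the barrier counted from the complex of the two partners; 0.5 kcal/mol or less counts as about the same. In the calculation the step has a barrier of 2.8 kcal/mol in the gas phase. Acetonitrile lowers the barrier by 1.1 kcal/mol in the conductor-like model and lowers it by 0.9 kcal/mol in SMD. Toluene lowers the barrier by 0.6 kcal/mol in the conductor-like model and lowers it by 0.2 kcal/mol in SMD: the second counts as about the same as in the gas phase. In the conductor-like model the barrier comes out about the same in acetonitrile and in toluene: 0.5 kcal/mol apart.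

By charge is meant the IAO charge. The labelled atoms are, as drawn, C6 with its ethyl group, N1, N2 with its methyl group, and C4 and C8 with their cyano groups; at them C6-C4 and N2-C8 form, C6-N1 drops to a double bond and C4-C8 drops to a single bond. Signs aside, the labelled atoms bear about as much charge at the transition state as at the reactant end of the path. Of every 100 steps computed alike whose labelled atoms bear about as much charge, signs aside, at the transition state, acetonitrile in the conductor-like model lowers the barrier in 51, leaves it about the same in 33 and raises it in 16: this step is one of the 51 with the lower barrier; in SMD acetonitrile lowers this step's barrier.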